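The forecaster could see the structures, the bond that changes, the level and the medium. It could see no number of the calculation. I start where it started, with the drawing: `CCc1cn[c:2]([N:9]=[N+:5]=[N-:6])[n:4]c1>>CCc1cn[c:2]2[n:9][n:5][n:6][n:4]2c1`. The step drawn here, read from left to right, is an azide-tetrazole ring closure.

I read the left side first. An ethyl group sits on a six-membered ring with two ring nitrogens. The azide is a chain of three nitrogens: N9, N5, N6. It hangs on C2 through N9. N5 carries a formal positive charge as drawn, and N6 a formal negative one. C2 stands between two ring nitrogens, and one of them is N4. That is the atom to watch.

Now the right side. The formal charges are gone. The product carries a five-membered ring fused to the six-membered one. C2, N9, N5, N6 and N4 make up the new ring. Which bond do I have to follow? One bond forms: N4-N6. None breaks. I commit to that and move on.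

What must this closure pay for? The forecaster reasoned that the lone pair on N4 would push into the azide end. It expected three costs: bending the azide, forcing two nitrogen lone pairs close, and partly losing the delocalization of the ring. The forecaster reasoned that the two ring nitrogens would make N4 a weak attacker. It expected that to raise the barrier somewhat. The forecaster guessed a barrier from these costs. The forecaster pictured the new bond at the saddle point as stretched well past its final length. It assumed the azide would be bent by then. The forecaster judged the transition state central.

I stop the forecast there. I add no guess of my own. Three questions remain: how high, how long, how far along.

Height comes first. Unless something else is named, barriers are counted from the reactant at its lowest located minimum and given in enthalpy, in the gas phase, at ωB97M-V/def2-TZVP//B3LYP-D3(BJ)/def2-SVP. The calculation gives a barrier of 22.7 kcal/mol in enthalpy above the reactant at its lowest located minimum at ωB97M-V/def2-TZVP//B3LYP-D3(BJ)/def2-SVP in the gas phase. The blind forecast of 24.0 kcal/mol for the barrier in enthalpy above the reactant at its lowest located minimum at ωB97M-V/def2-TZVP//B3LYP-D3(BJ)/def2-SVP in the gas phase proved 1.3 kcal/mol too high, which counts as a hit. I also want the two ends of the step. The ring closure carries a reaction energy of 0.3 kcal/mol in enthalpy between the reactant and the product, each at its lowest located minimum at ωB97M-V/def2-TZVP//B3LYP-D3(BJ)/def2-SVP in the gas phase.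

Now the new bond. The optimised structure has N4-N6 measuring 1.94 Å at the transition state. The forecast of 2.05 Å for N4-N6 proved 0.11 Å too long, which counts as a hit. The path ends with N4-N6 measuring 1.35 Å at the product end of the path.

How far along is the saddle point? I need the electrons for that. Bond orders are Wiberg bond orders in the IAO basis and charges are IAO charges, at B3LYP-D3(BJ)/def2-SVP. On the two nitrogens that join, I set -0.33 e on N4 at the reactant end of the path beside -0.19 e on N4 at the transition state. Likewise I set -0.13 e on N6 at the reactant end of the path beside -0.06 e on N6 at the transition state. Then the bonds. The transition state shows a bond order of 0.47 for N4-N6, with a bond order of 1.20 for C2-N9 and a bond order of 2.07 for N5-N6. Along the path the bonds change in one stage. N4-N6 stands at 39% of its change in bond order at the transition state. The blind forecast that the transition state would be central does not hold: the saddle point is early.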